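`COC(=O)C[C@H:6](C)[C:7](=O)[N:9]=[N+:5]=[N-:4]`

C6-N9 forms and C6-C7 breaks, so C6 moves from C7 onto the neighbouring N9; N9-N5 breaks, so N5 and N4 leave as a separate molecule. Two further bonds change order: C7-N9 rises to a double bond and N5-N4 rises to a triple bond.

The starting molecule is `COC(=O)C[C@H](C)C(=O)N=[N+]=[N-]`, with labels `COC(=O)C[C@H:6](C)[C:7](=O)[N:9]=[N+:5]=[N-:4]`. Reading it from the left: a methyl ester, whose carbonyl carbon is bonded to a methylene group, and that methylene is bonded to C6. C6 is a stereocentre with four different substituents: one hydrogen, one methyl group, the methylene and C7. C7 is a carbonyl carbon. Besides its oxygen and C6, it carries the azide chain, which runs from N9 through N5, with its formal positive charge, to N4, with its formal negative charge. So the migrating atom is C6, and the leaving pair is N5 and N4.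

Two products come out. One is `COC(=O)C[C@H](C)N=C=O`, with labels `COC(=O)C[C@H:6](C)[N:9]=[C:7]=O`, and the other is dinitrogen, `[N:5]#[N:4]`, made of N5 and N4. Now for where everything ends up. In the organic product, C6 still carries its hydrogen, its methyl group and the methylene, and N9 is its fourth substituent. N9 is bonded to C7, and C7 keeps its oxygen, which gives an isocyanate group at the end of the chain. The methyl ester stays at the other end, one methylene away from C6, and is drawn the same in reactant and product. C6 is drawn as a stereocentre in both structures, with N9 standing in the place that C7 has in the reactant.

A card of this reaction's class is counted over 34 reactions that we have computed ourselves, each with a path that joins its two ends; each is, as drawn, a Curtius rearrangement; all of them start from an acyl azide in which a secondary carbon shifts (Curtius). A barrier counts from the minimum at the reactant end of the path; all energies are electronic, at ωB97M-V/def2-TZVP//B3LYP-D3(BJ)/def2-SVP in the gas phase. On the card the middle eight tenths of the barriers run from 25.7 kcal/mol to 29.6 kcal/mol, around a median of 26.5 kcal/mol. How far such an estimate carries, the members show: left out in turn and given the median of the others, they are missed by 1.1 kcal/mol on the mean; for 79% of them the estimate lies within two kcal/mol. Left out in its turn, this reaction is given 26.5 kcal/mol. The barrier from the calculation itself is 26.8 kcal/mol. This barrier lies inside the span in which eight of ten of the card's barriers lie. The estimate is 0.3 kcal/mol too low; this miss is smaller than the card's mean error, 1.1 kcal/mol. At the saddle point, C6-N9 measures 2.19 Å to 2.26 Å in eight of ten of the card's reactions, 2.20 Å by the card's estimate and 2.19 Å in the calculation; C6-C7 measures 1.60 Å to 1.64 Å in eight of ten of the card's reactions, 1.60 Å by the card's estimate and 1.60 Å in the calculation; N9-N5 measures 1.75 Å to 1.81 Å in eight of ten of the card's reactions, 1.79 Å by the card's estimate and 1.80 Å in the calculation. By how far its bonds have changed, this is an early transition state.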